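A swap is what the structures show at a glance in `C=[C:4]([O:7]C)[C@H:6](C)[O:2]C>>C=[C:4]([O:2]C)[C@@H:6](C)[O:7]C`: the methoxy group on C4, bound through O7, goes to C6, and the methoxy group on C6, bound through O2, goes to C4. The forecaster pictured a simultaneous pair of shifts between C4 and C6, with all four carbon-oxygen changes in one event. It reasoned that the path would be degenerate because reactant and product would share one constitution. The transition state should then be a symmetric midpoint with both oxygens bridging C4 and C6 at once. The forecaster thought that each oxygen could bridge in an oxonium-like fashion through its lone pair. That help was expected to be partial. C4 should stay trigonal throughout and keep its terminal methylene, with its pi system expected to stay largely undisturbed. The forecaster judged that breaking two strong carbon-oxygen bonds while building two new ones through a four-center array would still be costly. It reasoned that concerted double shifts of first-row heteroatom groups would generally demand a great deal of energy. At a symmetric midpoint C4-O2 and C4-O7 should have essentially equal lengths. Both were expected to be stretched beyond a normal carbon-oxygen single bond and to stop short of full separation. The forecaster concluded that the position of the transition state along the path would be central.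

The energy comes first. Barriers are counted from the minimum at the reactant end of the path; unless something else is named they are given in electronic energy, in the gas phase, at B3LYP-D3(BJ)/def2-SVP. For the overall swap the calculation gives a 0.0 kcal/mol reaction energy in electronic energy between the minima at the two ends of the path at B3LYP-D3(BJ)/def2-SVP in the gas phase. The climb comes out as a barrier in electronic energy above the minimum at the reactant end of the path at B3LYP-D3(BJ)/def2-SVP in the gas phase that comes to 97.9 kcal/mol. The blind forecast of 52.0 kcal/mol for the barrier in electronic energy above the minimum at the reactant end of the path at B3LYP-D3(BJ)/def2-SVP in the gas phase lies 45.9 kcal/mol under the calculated value.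

Next comes the geometry, one carbon at a time. On the vinyl carbon, C4-O7 breaks and C4-O2 forms. The optimised structures give C4-O7 at 1.38 Å at the reactant end of the path and C4-O7 at 1.95 Å at the transition state. The forecast of 1.95 Å for C4-O7 is exactly the calculated value and counts as a hit. The incoming oxygen on the same carbon has C4-O2 at 1.38 Å at the product end of the path and C4-O2 at 1.95 Å at the transition state. The forecast of 1.95 Å for C4-O2 is exactly the calculated value and counts as a hit. On the stereogenic carbon, C6-O2 breaks and C6-O7 forms. The departing oxygen there has C6-O2 at 1.41 Å at the reactant end of the path and C6-O2 at 1.92 Å at the transition state. The incoming one has C6-O7 at 1.41 Å at the product end of the path and C6-O7 at 1.92 Å at the transition state. C6-O2 at the transition state, 1.92 Å, and C4-O7, 1.95 Å, are about the same.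

Lengths give way to electron counts. By bond order is meant the Wiberg bond order in the IAO basis, by charge the IAO charge. The two oxygens first: O2 carries -0.39 e on O2 at the reactant end of the path and -0.51 e on O2 at the transition state. O7 carries -0.37 e on O7 at the reactant end of the path and -0.51 e on O7 at the transition state. The bonds on C6 have a bond order of 0.37 for C6-O2 and a bond order of 0.37 for C6-O7. Those on C4 have a bond order of 0.34 for C4-O7 and a bond order of 0.34 for C4-O2. How far has each bond come? C6-O2 has made 63% of its change in bond order, and C4-O7 has made 68% of its change in bond order. C6-O7 has made 37% of its change in bond order, and C4-O2 has made 32% of its change in bond order. The path runs in one stage. On average the four forming and breaking bonds stand at 50% of their change in bond order at the transition state. The blind forecast that the transition state would be central holds: the transition state is central.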